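`C[Si:8](C)(C)[CH2:4][C:2](c1ccc(C#N)cc1)=[O:5]`

Let us start with what stands on the board. C4 is a methylene carbon, and it carries a trimethylsilyl group through Si8. Its other neighbour is C2, the carbonyl carbon. C2 holds the carbonyl oxygen O5 and a benzene ring, and that ring has a cyano group on the carbon opposite the one bonded to C2.

We write the step in full: `C[Si:8](C)(C)[CH2:4][C:2](c1ccc(C#N)cc1)=[O:5]>>C[Si:8](C)(C)[O:5][C:2](c1ccc(C#N)cc1)=[CH2:4]`.

Now we compare the two sides. On the left Si8 sits on C4, and on the right it sits on O5, so the Si8-O5 bond forms and the Si8-C4 bond breaks. C4-C2 rises to a double bond, and C2-O5 drops to a single bond. The three methyl groups stay on silicon, the ring stays on C2, and C4 ends up as a methylene end.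

The step drawn here, read from left to right, is a 1,3-shift of a silyl group from carbon to oxygen.

Three questions go on the board. How high is the saddle point between these two structures? One saddle point can be quoted as several numbers, so what happens to ours when the level of theory changes and the geometries stay put? And where does the step end up?

Before we write any energy, we fix our terms: unless something else is named, an energy here is an electronic energy at ωB97M-V/def2-TZVP on geometries from B3LYP-D3(BJ)/def2-SVP in the gas phase, and a barrier is counted from the reactant at its lowest located minimum.

For our saddle point, the calculation arrives at a barrier in electronic energy above the reactant at its lowest located minimum at ωB97M-V/def2-TZVP//B3LYP-D3(BJ)/def2-SVP in the gas phase that comes to 30.5 kcal/mol.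

Now we keep the same structures and change only the level applied to them. The barrier in electronic energy above the reactant at its lowest located minimum in the gas phase, always with the saddle point and the minima on both sides as optimised at B3LYP-D3(BJ)/def2-SVP, comes to 34.0 kcal/mol at B3LYP-D3(BJ)/def2-SVP, 32.2 kcal/mol at B3LYP/6-31G(d), 33.1 kcal/mol at PBE0-D3(BJ)/def2-SVP, 36.0 kcal/mol at ωB97X-D/def2-SVP and 30.5 kcal/mol at ωB97M-V/def2-TZVP.

We take the level on which the structures were optimised as our reference and go through the others one at a time. We begin with the first comparison: in electronic energy in the gas phase, the change from B3LYP-D3(BJ)/def2-SVP to B3LYP/6-31G(d)//B3LYP-D3(BJ)/def2-SVP lowers the barrier, counted from the reactant at its lowest located minimum, by 1.8 kcal/mol. We move on to the next: in electronic energy in the gas phase, the change from B3LYP-D3(BJ)/def2-SVP to PBE0-D3(BJ)/def2-SVP//B3LYP-D3(BJ)/def2-SVP moves the barrier, counted from the reactant at its lowest located minimum, by 0.9 kcal/mol, which counts as about the same. The third comparison goes on the board as well: in electronic energy in the gas phase, the change from B3LYP-D3(BJ)/def2-SVP to ωB97X-D/def2-SVP//B3LYP-D3(BJ)/def2-SVP raises the barrier, counted from the reactant at its lowest located minimum, by 2.0 kcal/mol.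

That leaves the far side of the saddle point, where silicon sits on O5.

The step has a reaction energy in electronic energy between the minima at the two ends of the path at B3LYP-D3(BJ)/def2-SVP in the gas phase that comes to -7.6 kcal/mol.

The step has a reaction energy in electronic energy between the minima at the two ends of the path at ωB97M-V/def2-TZVP//B3LYP-D3(BJ)/def2-SVP in the gas phase that comes to -9.9 kcal/mol.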